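In the reactant `CO[C:9]1=[N:1][C@H:5](COC(C)=O)[CH2:2]1`, C9 carries a methoxy group and stands in a double bond to N1. N1 bears no substituent and is joined to C5 by a single bond. C5 carries one hydrogen and an acetoxymethyl group, a methylene that links C5 to the oxygen of an acetate ester, and C5 is the one stereocentre of the molecule. C2 is a methylene group with two hydrogens, bonded to both C5 and C9. The molecule has one ring, and that ring has four members: three carbons and one nitrogen. The methoxy group sits directly on the ring, while the ester stands one carbon away from it.

The reaction is `CO[C:9]1=[N:1][C@H:5](COC(C)=O)[CH2:2]1>>CO[C:9](/[N:1]=[CH:5]/COC(C)=O)=[CH2:2]`, and no atom enters or leaves, so the product is an isomer of the reactant. C2-C5 breaks, and the ring opens. C2-C9 rises to a double bond, N1-C5 rises to a double bond, and C9-N1 drops to a single bond. The product `[CH2:2]=[C:9](/[N:1]=[CH:5]/COC(C)=O)OC` is an open chain whose four former ring atoms run in the order C2, C9, N1, C5. C2 stands at the end of this chain as a methylene group that still has its two hydrogens. The methoxy group remains on C9. C5 retains its hydrogen and its acetoxymethyl group, and with three neighbours it is a stereocentre no longer. The nitrogen stands inside the chain, between C9 and C5. The bonds of the methoxy group and of the ester are the same in both structures as drawn.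

A card of this reaction's class is counted over 41 reactions that we have computed ourselves, each with a path that joins its two ends; each is, as drawn, a four-electron ring opening of a 1-azetine; all of them are computed here along the path that forms the new carbon-nitrogen double bond in the (E) form, and start from a 2-methoxy-1-azetine with a group at position 4. At ωB97M-V/def2-TZVP//B3LYP-D3(BJ)/def2-SVP in the gas phase, all energies are electronic; a barrier counts from the minimum at the reactant end of the path. Eight of ten barriers of the card lie between 27.7 kcal/mol and 38.9 kcal/mol; the median is 34.8 kcal/mol. How far such an estimate carries, the members show: left out in turn and given the median of the others, they are missed by 2.9 kcal/mol on the mean; for 54% of them the estimate lies within two kcal/mol. The card's estimate for this reaction, made without it, comes to 34.8 kcal/mol. The calculation gives a barrier of 39.2 kcal/mol. This barrier lies over the upper end of the span in which eight of ten of the card's barriers lie. The estimate is 4.4 kcal/mol too low; this miss is larger than the card's mean error, 2.9 kcal/mol. At the saddle point, for C2-C5 the card's middle eight tenths run from 2.12 Å to 2.17 Å, the card's estimate is 2.16 Å, the calculated length 2.17 Å. By how far its bonds have changed, this is a central transition state.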